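Look at `[H]/N=[CH:10]\C.N=[C:7]=[N:1]C=O>>[H]/N=[C:7]([NH:1]C=O)/[C:10](C)=N/[H]`, the first reaction, and at `N[CH:3]=[O:9].C=[CH:5][O:8]N>>C=[CH:5][O:9][C@H:3](N)[O:8]N`, the second reaction. Each scheme has two small molecules on the left of the arrow and one on the right, and I read both the way I read any scheme on my desk: what goes in, what is joined to what, and which atoms have moved by the end.

Start with the first reaction. One partner is `[H]/N=[CH:10]\C`, a small imine: C10 is double-bonded to a nitrogen that carries a hydrogen, and it also holds a methyl group and one hydrogen of its own, H10. The other partner is `N=[C:7]=[N:1]C=O`, a carbodiimide: C7 sits in the middle of a nitrogen-carbon-nitrogen chain with a double bond on each side. One of those nitrogens ends in a hydrogen, and the other, N1, carries a formyl group.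

Now mark up the drawing. C7-C10 forms, and that joins the two molecules carbon to carbon. C10-H10 breaks and N1-H10 forms, which carries H10 off the imine carbon and over to the nitrogen with the formyl group. N1-C7 drops to a single bond. At the transition state C7, C10, H10 and N1 form a ring of four atoms. The rest comes through untouched: the methyl group, the formyl group, the double bond from C10 to its nitrogen, the other double bond at C7, and the two nitrogen-hydrogen bonds already drawn.

What stands at the end is `[H]/N=[C:7]([NH:1]C=O)/[C:10](C)=N/[H]`. C7 and C10 are now neighbours, each double-bonded to a nitrogen that bears a hydrogen, and N1 carries the former H10 next to its formyl group. The carbodiimide chain is gone, and so is the hydrogen on C10. Counting bonds to hydrogen off the drawing gives five in the imine and two in the carbodiimide, seven going in, and seven in the product, with H10 on a new partner.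

Each barrier is counted from the separated molecules; all stand at ωB97M-V/def2-TZVP on geometries from B3LYP-D3(BJ)/def2-SVP in the gas phase. Temperature 298.15 K; zero-point and thermal terms from a frequency calculation at B3LYP-D3(BJ)/def2-SVP. From electronic energy to free energy, the first reaction's barrier in kcal/mol reads 66.0 (electronic energy), 64.0 (zero-point energy added), 63.3 (enthalpy), 76.0 (free energy, harmonic, 1 atm), 74.4 (free energy, low modes after Grimme, 1 M).

The second reaction starts from different molecules. One partner is `N[CH:3]=[O:9]`, formamide: C3 carries a hydrogen and an amino group and is double-bonded to O9. The other partner is `C=[CH:5][O:8]N`, a vinyl group on an oxygen: C5 is the inner carbon of the carbon-carbon double bond, and it holds O8, which in turn holds an amino group.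

The same marking-up applies. O8-C3 forms, C5-O9 forms, and C5-O8 breaks. C3-O9 drops to a single bond. Read along the atoms, the vinyl group moves from O8 to O9, and O8 with its amino group lands on C3. At the transition state C3, O9, C5 and O8 form a ring of four atoms, all of them heavy atoms. The carbon-carbon double bond at C5 comes through, and so does the bond from O8 to its nitrogen and the amino group on C3.

The product is `C=[CH:5][O:9][C@H:3](N)[O:8]N`. C3 has given up its double bond to oxygen and now holds four different groups: a hydrogen, an amino group, O9 with the vinyl group on it, and O8 with its amino group. The drawing gives that centre a set handedness. Every hydrogen stays on its atom: three bonds to hydrogen in formamide, five in the vinyl partner, and the same eight in the product.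

The second reaction's barrier in kcal/mol: electronic energy 63.9; with zero-point energy 64.8; enthalpy 63.5; free energy (harmonic, 1 atm) 77.8; free energy (low modes after Grimme, 1 M) 75.7.

Now lay one scheme over the other. In each, a single bond of one partner comes apart and its two ends land on the two ends of a double bond in the other partner. In the first reaction the single bond joins carbon to hydrogen and the double bond joins carbon to nitrogen. In the second reaction the single bond joins carbon to oxygen and the double bond does too.

Moving the standard state from 1 atm to 1 M lowers both free-energy barriers by 1.9 kcal/mol at 298.15 K (RT ln 24.46): in each reaction two molecules become one saddle point. The low modes' treatment after Grimme moves the first reaction's barrier by +0.3 and the second's by -0.2 kcal/mol in the last step, apart from the standard state.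

A formyl group turns up on the left of both schemes. In the carbodiimide it rides along on N1 unchanged. In formamide its carbon, C3, is the very atom that takes a new bond. The imine scheme ends with a new link between two carbons, and the formamide scheme ends with two new links from oxygen to carbon. Handedness appears in the drawing of the second product alone.

Side by side on the page, in the first reaction a hydrogen is among the atoms whose bonds form or break, in the second reaction none is; both start from two molecules and end as one; the two are paired because their electronic barriers lie within 5.0 kcal/mol, their heavy atoms within three, they share no molecule and are not of one class. The first reaction's barrier is the higher by 2.1 kcal/mol in electronic energy and the lower by 1.3 kcal/mol in free energy (low modes after Grimme, 1 M): the two have changed places. Zero-point energy gives -2.9, the step to enthalpy +0.6, the step to free energy -1.6 and the last step +0.5 kcal/mol to the first reaction's barrier less the second's: in sum -3.4 kcal/mol, from +2.1 kcal/mol in electronic energy to -1.3 kcal/mol in free energy (low modes after Grimme, 1 M); a plus raises the first reaction's barrier against the second's. The largest of the four parts is that of zero-point energy; in 57 of every 100 pairs of this kind (a hydrogen at the changing bonds in one reaction alone; both from two molecules to one) drawn as this one is, computed alike, in which one step leads at all, the same step leads; the parts of zero-point energy and of the step to enthalpy have opposite signs. With zero-point energy the first reaction's barrier changes by -2.0 and the second reaction's by +0.9 kcal/mol: the lower step, by 2.9 kcal/mol, is the first reaction's.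

C10-H10 sits on the imine carbon, the one that bears the methyl group, in the partner on the left of the arrow. In the calculation, the first reaction has seven modes above 2,500 cm-1 in the two separate molecules and six at the saddle point; the second has eight and eight; in both the first count equals the number of bonds to hydrogen atoms; C10-H10, the one bond to hydrogen that breaks in the first reaction, stands beside one such mode that is missing at its saddle point; the second reaction has no bond to hydrogen that breaks and keeps every such mode. With the bonds to hydrogen on one side and everything else on the other, the first reaction's zero-point step has -4.6 from the modes above 2,500 cm-1 and +2.6 kcal/mol from all other modes together, the second's -0.2 and +1.1 kcal/mol: the part of the modes above 2,500 cm-1 is the lower in the first reaction, by 4.4 kcal/mol. Returning to the two additions as drawn, in this pair, as in 67 of 100 of its kind, the lower zero-point step is that of the reaction with a hydrogen among the atoms whose bonds form or break; here every pair of the kind is counted, whichever step leads, and only the two zero-point steps are compared. The modes above 2,500 cm-1 are the stretches of the bonds to hydrogen; in the first reaction the hydrogen whose bond breaks has no such stretch at the saddle point, and that stretch's zero-point energy comes off the barrier; of the 4.4 kcal/mol that the modes above 2,500 cm-1 put between the two zero-point steps, all other modes together take back 1.5 kcal/mol.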